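`F[C:8]1=[CH:4]CCC1.CC(C)[C:6](=[O:5])[O:9][OH:1]`

I start with the drawing. The alkene is a ring of five carbons. C8 carries a fluorine and C4 carries one hydrogen. The other molecule has an isopropyl group on C6, and C6 also holds O5 and O9. O9 is bonded to O1, and O1 holds H1.

I write the step out: `F[C:8]1=[CH:4]CCC1.CC(C)[C:6](=[O:5])[O:9][OH:1]>>F[C@@:8]12CCC[C@@H:4]1[O:1]2.CC(C)[C:6]([OH:5])=[O:9]`

As drawn, from left to right, this step is an epoxidation of an alkene by a peracid (the Prilezhaev reaction).

Now the bonds. C8-O1 forms and C4-O1 forms. O1-O9 breaks. O1-H1 breaks and H1-O5 forms. C8-C4 drops to a single bond. C6-O5 drops to a single bond and O9-C6 rises to a double bond.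

How high should this be? The forecaster reasoned that the ring alkyl substituents would make the double bond richer in electrons and favour attack by the peroxide oxygen. It reasoned that the fluorine would pull the other way and slow that attack. The forecaster expected the cost to come from bending the peracid, stretching the weak oxygen-oxygen bond and pyramidalizing the alkene carbons. The forecaster concluded that the barrier should lie between those of a plain trisubstituted alkene and an unsubstituted one. The forecaster reasoned that trading the oxygen-oxygen bond and the pi bond for two strong carbon-oxygen bonds plus the restored carbonyl should make the step strongly downhill. It thought the fluorine would take nothing away from that.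

I fix my convention. What follows is electronic energy at ωB97M-V/def2-TZVP on geometries from B3LYP-D3(BJ)/def2-SVP in the gas phase, with each barrier counted from the separated molecules, wherever nothing else is named.

The calculation finds a barrier of 21.2 kcal/mol in electronic energy above the separated molecules at ωB97M-V/def2-TZVP//B3LYP-D3(BJ)/def2-SVP in the gas phase.

The blind forecast of 15.0 kcal/mol for the barrier in electronic energy above the separated molecules at ωB97M-V/def2-TZVP//B3LYP-D3(BJ)/def2-SVP in the gas phase proved 6.2 kcal/mol too low.

I go through the kinds of energy now. Zero-point energy is the energy of vibration that a molecule keeps even in its lowest state. With it I have a barrier of 20.7 kcal/mol in electronic energy with zero-point energy above the separated molecules at ωB97M-V/def2-TZVP//B3LYP-D3(BJ)/def2-SVP in the gas phase. Enthalpy comes next, as a barrier of 20.8 kcal/mol in enthalpy above the separated molecules at ωB97M-V/def2-TZVP//B3LYP-D3(BJ)/def2-SVP in the gas phase. Then free energy, where I find a barrier of 32.1 kcal/mol in free energy (harmonic, 1 atm) above the separated molecules at ωB97M-V/def2-TZVP//B3LYP-D3(BJ)/def2-SVP in the gas phase. The low modes get their own treatment, and that gives a barrier of 33.5 kcal/mol in free energy (low modes after Grimme, 1 atm) above the separated molecules at ωB97M-V/def2-TZVP//B3LYP-D3(BJ)/def2-SVP in the gas phase. The standard state is the last change, and I reach a barrier of 30.2 kcal/mol in free energy (harmonic, 1 M) above the separated molecules at ωB97M-V/def2-TZVP//B3LYP-D3(BJ)/def2-SVP in the gas phase. Both changes at once leave a barrier of 31.6 kcal/mol in free energy (low modes after Grimme, 1 M) above the separated molecules at ωB97M-V/def2-TZVP//B3LYP-D3(BJ)/def2-SVP in the gas phase.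

Now the starting point. I have two zeros: the separated molecules and the complex of the two partners. Counted from the complex of the two partners the barrier in electronic energy at B3LYP-D3(BJ)/def2-SVP in the gas phase is 8.1 kcal/mol higher than counted from the separated molecules. The depth of the complex is no sharp number here: in a double-zeta basis close partners borrow each other's basis functions, and that lowers both the complex and the transition state by a few kcal/mol against the separated molecules.

I return to the convention I fixed. From the complex I count a barrier of 26.1 kcal/mol in electronic energy above the complex of the two partners at ωB97M-V/def2-TZVP//B3LYP-D3(BJ)/def2-SVP in the gas phase. Free energy from that zero stands as a barrier of 26.2 kcal/mol in free energy (harmonic, 1 M) above the complex of the two partners at ωB97M-V/def2-TZVP//B3LYP-D3(BJ)/def2-SVP in the gas phase.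

Where does the step lead? It has a reaction energy that comes to -56.5 kcal/mol in electronic energy between the separate, relaxed molecules of the two sides at ωB97M-V/def2-TZVP//B3LYP-D3(BJ)/def2-SVP in the gas phase.

The blind forecast of -55.0 kcal/mol for the reaction energy in electronic energy between the separate, relaxed molecules of the two sides at ωB97M-V/def2-TZVP//B3LYP-D3(BJ)/def2-SVP in the gas phase proved 1.5 kcal/mol too high, which counts as a hit.

The path has a reaction energy that comes to -60.1 kcal/mol in electronic energy between the minima at the two ends of the path at ωB97M-V/def2-TZVP//B3LYP-D3(BJ)/def2-SVP in the gas phase.

It also has a reaction energy that comes to -59.1 kcal/mol in electronic energy between the minima at the two ends of the path at B3LYP-D3(BJ)/def2-SVP in the gas phase.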